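`C=C[C:9](C(=O)OC)=[N+:3]=[N-:2].FC(F)[C:1]#[CH:8]>>C=C[C@:9]1(C(=O)OC)[N:3]=[N:2][C:1](C(F)F)=[CH:8]1`

`C=C[C:9](C(=O)OC)=[N+:3]=[N-:2].N#CC[C:1]#[CH:8]>>C=C[C@:9]1(C(=O)OC)[N:3]=[N:2][C:1](CC#N)=[CH:8]1`

Read from left to right, both reactions drawn here are of one class: each is a 1,3-dipolar cycloaddition of a diazo compound to an alkyne.

Both the difluoromethyl member and the cyanomethyl member start from the same diazo compound, in which C9 carries a vinyl group and a methyl ester group and is joined to the chain of N3 and N2, with a formal positive charge on N3 and a formal negative charge on N2. The partner in each is a terminal alkyne: C8 bears the hydrogen, and C1 bears the group that differs. In both reactions two bonds form, C9-C8 and N2-C1, so the diazo carbon and the terminal nitrogen each bond to one end of the alkyne. C9-N3 drops to a single bond, and C8-C1 becomes a double bond. The one change between the members stands on C1, an atom that gains a bond: the difluoromethyl member has a carbon with two fluorine atoms and one hydrogen there, the cyanomethyl member a methylene carrying a cyano group. Each product is a ring of five atoms, C9, N3, N2, C1 and C8, with a double bond between N3 and N2 and another between C1 and C8. C9 becomes a saturated ring carbon that keeps its vinyl and ester groups, and the group on C1 stands beside N2 in the ring.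

Two barriers that lie 1.0 kcal/mol or less apart count as too close to call; for either member a barrier is the height above the separated molecules; the barriers are given in electronic energy, in the gas phase; the energies at both levels rest on the geometries optimised at B3LYP-D3(BJ)/def2-SVP. The barriers at M06-2X/def2-TZVP are 19.1 kcal/mol for the difluoromethyl member and 20.7 kcal/mol for the cyanomethyl member; between the two lies a gap of 1.6 kcal/mol, the difluoromethyl member being the lower. The difluoromethyl member's barrier stands at 16.9 kcal/mol and the cyanomethyl member's at 18.3 kcal/mol at ωB97M-V/def2-TZVP; the difluoromethyl member's is the lower by 1.4 kcal/mol. The change from M06-2X/def2-TZVP to ωB97M-V/def2-TZVP moves the difluoromethyl member's barrier by -2.2 kcal/mol and the cyanomethyl member's by -2.4 kcal/mol; taken as the cyanomethyl member's barrier less the difluoromethyl member's, the gap is +1.6 kcal/mol at M06-2X/def2-TZVP and +1.4 kcal/mol at ωB97M-V/def2-TZVP, a move of 0.2 kcal/mol. Over 329 counted pairs, made of 315 reactions of this class, a barrier's move has a median size of 1.7 kcal/mol, a gap's move one of 0.2 kcal/mol, and eight of ten gaps move by no more than 0.5 kcal/mol; counted over the 252 pairs whose gap is called at M06-2X/def2-TZVP: the same order at ωB97M-V/def2-TZVP in 239, the other order in none, too close to call in 13; the count takes in this pair too. Where a further pair of the class comes in, the gap at ωB97M-V/def2-TZVP is usually found within 0.5 kcal/mol of the gap at M06-2X/def2-TZVP; a single barrier is another matter: its median move, 1.7 kcal/mol, is at least twice the gap's, 0.2 kcal/mol; these numbers are on the change of level alone, not on how true either level is. For this pair the gap's move is 0.2 kcal/mol: within the 0.5 kcal/mol that covers eight cases of ten; the difluoromethyl member has the lower barrier at M06-2X/def2-TZVP and at ωB97M-V/def2-TZVP alike: the order holds.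

How often such an estimate holds was counted on some computed cases of the class; for further cases it may hold less often.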